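`[CH:3]#[N+:6][CH2-:9].c1ccc(CC[C:4]#[CH:1])cc1>>c1ccc(CC[C:4]2=[CH:1][CH2:9][N:6]=[CH:3]2)cc1`

`[CH:3]#[N+:6][CH2-:9].CC(=O)N(C)C[C:4]#[CH:1]>>CC(=O)N(C)C[C:4]1=[CH:1][CH2:9][N:6]=[CH:3]1`

Read from left to right, both reactions drawn here are of one class: each is a 1,3-dipolar cycloaddition of a nitrile ylide to an alkyne.

The single change between the two structures is one group on the alkyne: the benzyl member carries a benzyl group where the acetyl(methyl)amino member carries an acetyl(methyl)amino group, a nitrogen bearing one methyl and one acetyl. The other partner is the same in both: the parent nitrile ylide, a three-atom chain with C3 carrying one hydrogen, N6 in the middle with the formal positive charge, and C9 as a methylene end with the formal negative charge. The alkyne in each member is terminal: C1 carries a hydrogen, C4 carries a methylene, and the changed group hangs on that methylene. The group therefore stands on no atom that gains a bond but on an atom next to one; the methylene lies between it and C4. In both reactions two bonds form, C3-C4 and C9-C1, and no bond breaks. C4-C1, drawn triple in the alkyne, is drawn double in the product, and so is C3-N6, drawn triple in the nitrile ylide. Each product has a five-membered ring containing one nitrogen, with a carbon-carbon double bond, a carbon-nitrogen double bond and one ring methylene. In the benzyl member's product, C4 bears a two-carbon chain ending in a phenyl ring; in the acetyl(methyl)amino member's product, C4 bears a methylene linked to the amide nitrogen.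

Every barrier below is an electronic energy in the gas phase; one set of geometries, from B3LYP-D3(BJ)/def2-SVP, serves both levels; a barrier means, for both members, the height above the separated molecules; at 1.0 kcal/mol or less a gap counts as too close to call. For the benzyl member the barrier at B3LYP-D3(BJ)/def2-SVP is 5.4 kcal/mol, for the acetyl(methyl)amino member it is 3.8 kcal/mol, a gap of 1.6 kcal/mol with the acetyl(methyl)amino member as the lower. At ωB97M-V/def2-TZVP the barrier is 8.0 kcal/mol for the benzyl member and 6.2 kcal/mol for the acetyl(methyl)amino member; between the two lies a gap of 1.8 kcal/mol, the acetyl(methyl)amino member being the lower. With the change of level the benzyl member's barrier moves by +2.6 kcal/mol and the acetyl(methyl)amino member's by +2.4 kcal/mol; the gap, the acetyl(methyl)amino member's barrier less the benzyl member's, goes from -1.6 kcal/mol to -1.8 kcal/mol: a move of 0.2 kcal/mol. With 242 pairs of 245 reactions of this class counted, a gap moves by 0.4 kcal/mol in the median where a barrier moves by 2.7 kcal/mol (sizes alone), and by 0.7 kcal/mol or less in eight pairs of ten; of the 167 pairs whose gap is called at B3LYP-D3(BJ)/def2-SVP, the order at ωB97M-V/def2-TZVP is the same in 131, the reverse in none and too close to call in 36; the class's count takes in this pair too. When a further pair of the class is taken up, the gap at B3LYP-D3(BJ)/def2-SVP stands for the gap at ωB97M-V/def2-TZVP, give or take 0.7 kcal/mol in eight cases of ten; a barrier by itself moves by 2.7 kcal/mol in the median, at least twice as far as a gap (0.4 kcal/mol); the 0.7 kcal/mol comes from the spread of the gaps' moves and says nothing of the error of either level. Here the gap moves by 0.2 kcal/mol, which is within the allowance of 0.7 kcal/mol; the pair's order holds: the acetyl(methyl)amino member has the lower barrier at B3LYP-D3(BJ)/def2-SVP and at ωB97M-V/def2-TZVP.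

How often such an estimate holds was counted on some computed cases of the class; for further cases it may hold less often.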